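Two bonds have to be made in `CC(=O)[N-:6]/[N+:4](C)=[N:1]/C.C[CH:3]=[CH2:2]>>CC(=O)[N:6]1[N:4](C)[N:1](C)[C@H:3](C)[CH2:2]1`, N1-C3 and N6-C2; what has to give way to them?

As drawn, from left to right, this step is a 1,3-dipolar cycloaddition of an azimine to an alkene.

What stands on the left of the arrow? The azimine `C/[N:1]=[N+:4](\C)[N-:6]C(C)=O` is an open chain of three nitrogens, N6, N4 and N1. N6 carries the formal negative charge and an acetyl group. N4 carries the formal positive charge and a methyl group, and a double bond joins it to N1, which bears a methyl group of its own. The alkene `[CH2:2]=[CH:3]C` is propene: C3 bears the methyl group, and C2 is the methylene end.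

What stands on the right? The product `CC(=O)N1C[C@@H](C)N(C)N1C` is a neutral molecule with a five-membered ring of three nitrogens and two carbons.

Which end meets which? N1-C3 forms between the methyl-bearing nitrogen at one end of the chain and the methyl-bearing carbon of the alkene. N6-C2 forms between the acetyl-bearing nitrogen and the methylene end.

What gives way? N1-N4 drops to a single bond, and C3-C2 drops to a single bond.

What sits at the reacting atoms on the product side? N4 and N6 carry no formal charge there. C3 bears a methyl group and a hydrogen and is a stereocentre, drawn with one configuration.

The geometries come from B3LYP-D3(BJ)/def2-SVP and stay the same at both levels; reaction energies are differences between the separate, relaxed molecules of the two sides; the comparison is of electronic energies in the gas phase.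

From B3LYP/def2-SVP to B3LYP-D3(BJ)/def2-SVP this step's reaction energy goes from -36.7 kcal/mol to -44.9 kcal/mol: a shift of -8.2 kcal/mol.

Over 232 counted steps of this class, the same change of level shifts the reaction energy by -9.4 kcal/mol in the median, by -10.9 kcal/mol to -7.8 kcal/mol in eight of ten; among those counted, this step lies inside that span.

For a further step of this class, take 9.4 kcal/mol off the value at B3LYP/def2-SVP, and the result estimates its reaction energy at B3LYP-D3(BJ)/def2-SVP, usually to within 1.6 kcal/mol, that span's farthest reach from its median; the margin is on the shift between the two levels alone, not on how accurate either level is.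

On this step: -36.7 kcal/mol less 9.4 kcal/mol gives -46.1 kcal/mol; the value computed at B3LYP-D3(BJ)/def2-SVP is -44.9 kcal/mol, 1.2 kcal/mol away, inside the margin.

How often such an estimate holds was counted on some computed cases of the class; for further cases it may hold less often.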